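Look first at what hangs on the reacting atoms. In `[O:2]=[C:9]=[CH:3][C:6](=[O:1])C1CC1` a cyclopropyl ring sits on C6, the carbon that bears the carbonyl oxygen O1, and C3 links C6 to the ketene carbon C9, which carries O2. In `[CH:8]#[C:10]OC` the methoxy group sits on C10, and C8 at the other end of the triple bond carries a hydrogen. The step as drawn is `C1CC1[C:6]([CH:3]=[C:9]=[O:2])=[O:1].CO[C:10]#[CH:8]>>CO[c:10]1[c:9](=[O:2])[cH:3][c:6](C2CC2)[o:1][cH:8]1`. The step drawn here, read from left to right, is a [4+2] cycloaddition of an alpha-oxoketene with an alkyne to a 4H-pyran-4-one. Two bonds form, O1-C8 and C9-C10. C6-C3 rises to a double bond, C8-C10 drops from a triple to a double bond, and O1-C6 and C3-C9 drop to single bonds. The ring of `COc1coc(C2CC2)cc1=O` has six members.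

The forecaster reasoned that C9 should be the electrophilic site of the four-atom unit from O1 to C9, with O1 as its nucleophilic end. It reasoned that the methoxy group would push electron density onto C8 and leave C10 electron-poor. The forecaster concluded that neither new bond would get a well-matched push. It expected the two bonds to develop in a fairly balanced way. The forecaster expected C9-C10 to change before O1-C8, because C9 should be the best acceptor in the system. The forecaster expected the transition state to sit central on the path. It expected that one transition state would lead straight to the ring in one stage. A reactive ketene and a strong drive toward the conjugated ring should keep the barrier down. The forecaster reasoned that the mismatch would push it up again.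

Now for the calculation. Unless something else is named, an energy here is an electronic energy at B3LYP-D3(BJ)/def2-SVP in the gas phase, and a barrier is counted from the complex of the two partners. Bond orders are Wiberg bond orders in the IAO basis. The pairs to watch are O1 with C8 and C9 with C10: 4% into the stretch of the path in which the bonds change, the electronic energy at B3LYP-D3(BJ)/def2-SVP in the gas phase stands at 17.2 kcal/mol above the complex of the two partners; O1-C8 is 2.37 Å long (bond order 0.06), C9-C10 is 2.50 Å long (0.08).

Where does the transition state lie? The transition state comes at 32% of the stretch of the path in which the bonds change. The blind forecast that the transition state would be central does not hold: judged by how far the bond changes have come at the transition state, 23% on average (under 40% early, over 60% late), the transition state is early; the per cent of the stretch says where it lies on the way, which is another measure.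

How high is the pass? The climb shows up as a 29.4 kcal/mol barrier in electronic energy above the complex of the two partners at ωB97M-V/def2-TZVP//B3LYP-D3(BJ)/def2-SVP in the gas phase. Along the path itself the calculation finds a 22.7 kcal/mol barrier in electronic energy above the complex of the two partners at B3LYP-D3(BJ)/def2-SVP in the gas phase. The blind forecast of 16.0 kcal/mol for the barrier in electronic energy above the complex of the two partners at B3LYP-D3(BJ)/def2-SVP in the gas phase came out 6.7 kcal/mol too low.

Now the two new bonds, C9-C10 and O1-C8. C9-C10 is half changed at 47% of the stretch of the path in which the bonds change, and O1-C8 is half changed at 55% of that stretch. As to their sequence, the blind forecast that C9-C10 would change before O1-C8 along the path has these numbers leaning for it: they put C9-C10 ahead, though not by enough on every measure for a firm call. The forecast that the path would run in one stage holds: the path has a single stage.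

The same two pairs, O1 with C8 and C9 with C10, appear once more: 99% into the stretch of the path in which the bonds change, the electronic energy at B3LYP-D3(BJ)/def2-SVP in the gas phase stands at 35.7 kcal/mol below the complex of the two partners; O1-C8 is 1.49 Å long (bond order 0.97), C9-C10 is 1.52 Å long (0.96). The point at 99% of that stretch is not the path's end: its energy stands 24.0 kcal/mol above the minimum at the product end of the path. The step has a reaction energy in electronic energy between the minima at the two ends of the path at B3LYP-D3(BJ)/def2-SVP in the gas phase that comes to -59.7 kcal/mol.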